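`OC[CH2:9]/[CH:5]=[CH:3]\[CH:10]=[CH:11]/[CH:1]=[CH2:2]>>OC/[CH:9]=[CH:5]/[CH:3]=[CH:10]\[CH:11]=[CH:1]/[CH3:2]`

`C1CC([CH2:9]/[CH:5]=[CH:3]\[CH:10]=[CH:11]/[CH:1]=[CH2:2])C1>>C1CC(/[CH:9]=[CH:5]/[CH:3]=[CH:10]\[CH:11]=[CH:1]/[CH3:2])C1`

One class holds both reactions shown: taken from left to right as drawn, either one is a [1,7]-sigmatropic hydrogen shift.

The hydroxymethyl member and the cyclobutyl member share one chain of seven carbon atoms, C9, C5, C3, C10, C11, C1 and C2, and the same changes of bonds along it. On the left-hand side of each reaction stands a triene: C9 is a saturated carbon that carries H9 and a second hydrogen, double bonds join C5 to C3, C10 to C11 and C1 to C2, and C2 is a methylene end. On the right-hand side stands an isomeric triene, in which C2 is a methyl end and C9 is a doubly bonded carbon with one hydrogen. The new bond is H9-C2, and H9-C9 breaks. Each of C9-C5, C3-C10 and C11-C1 rises to a double bond; each of C5-C3, C10-C11 and C1-C2 drops to a single bond. The one group that is changed stands on C9: a hydroxymethyl group in the hydroxymethyl member, a cyclobutyl group in the cyclobutyl member. On both sides it is attached directly to C9, an atom whose bonds change, at the opposite end of the chain from C2.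

Right-hand side less left-hand side, taken between the reactant and the product, each at its lowest located minimum: that is either member's reaction energy; in the solvent model no structure is relaxed again: reactants and products stand as optimised in the gas phase; the four reaction energies are electronic energies, computed at B3LYP-D3(BJ)/def2-SVP; lower means further towards the negative; at 1.0 kcal/mol or less apart, two reaction energies are too close to call.

In the gas phase the hydroxymethyl member shows a reaction energy of -1.5 kcal/mol, the cyclobutyl member one of -3.4 kcal/mol: the cyclobutyl member is lower in reaction energy by 1.9 kcal/mol.

In a conductor-like polarizable continuum model of acetonitrile the reaction energy of the hydroxymethyl member is -2.3 kcal/mol and that of the cyclobutyl member -3.5 kcal/mol; the difference comes to 1.2 kcal/mol, and the lower value belongs to the cyclobutyl member.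

Subtracting the hydroxymethyl member's reaction energy from the cyclobutyl member's gives the energy of a formal exchange: the cyclobutyl member's reaction forwards, the hydroxymethyl member's backwards.

Between the gas phase and the conductor-like model of acetonitrile the shifts in reaction energy are -0.8 kcal/mol for the hydroxymethyl member, -0.1 kcal/mol for the cyclobutyl member; that takes the difference from -1.9 kcal/mol to -1.2 kcal/mol: a change of 0.7 kcal/mol.

Within the class (140 counted pairs from 63 reactions), by size, reaction energies shift by 0.2 kcal/mol in the median and differences change by 0.2 kcal/mol; eight in ten differences change by no more than 0.6 kcal/mol; a lower member is named in the gas phase in 90 pairs; in the conductor-like model of acetonitrile that member stays lower in 87, gives way in none, and the call is too close in 3; this pair was itself counted.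

If the pair is a new one of this class, take the difference in the conductor-like model of acetonitrile to be its value in the gas phase: within 0.6 kcal/mol of that value eight times out of ten; of the 90 ranked pairs the ranking survives in 87; for a single reaction energy the median shift, 0.2 kcal/mol, is not above the 0.2 kcal/mol by which a difference changes; agreement between the two settings is counted; the accuracy of the continuum model is a separate matter.

Held against that rule, this pair's difference changes by 0.7 kcal/mol, outside the rule's 0.6 kcal/mol; the ranking is the same both times: the cyclobutyl member lies lower in the gas phase and in the conductor-like model of acetonitrile.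

How often such an estimate holds was counted on some computed cases of the class; for further cases it may hold less often.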